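When these two molecules reach their saddle point, what already exists of the new ring?

Let us put the step on the board: `O=C[c:2]1nc[cH:3][n:5][n:7]1.CC(C)(c1ncco1)[C:1]#[CH:8]>>CC(C)(c1ncco1)[c:1]1[c:2](C=O)nc[cH:3][cH:8]1.[N:5]#[N:7]`. Partner A is `O=C[c:2]1nc[cH:3][n:5][n:7]1`, which bears C2, C3, N5 and N7, and partner B is `[CH:8]#[C:1]C(C)(C)c1ncco1`, which bears C1 and C8. Partner A is a six-membered ring with three nitrogens, with N5 and N7 bonded to each other and an aldehyde group on C2. Partner B is a terminal alkyne: C8 carries a hydrogen, and C1 carries a carbon with two methyl groups and a five-membered ring holding oxygen and nitrogen. Reading across the arrow, C2-C1 and C3-C8 form, C2-N7 and N5-C3 break, and N5 and N7 leave as dinitrogen.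

The step drawn here, read from left to right, is a Diels-Alder reaction of a triazine or pyridazine with an alkyne in which dinitrogen leaves in the same kinetic step. From the saddle point the path followed at this level leads down to the aromatic ring and dinitrogen and passes the bicyclic adduct's geometry without stopping at a minimum.

We now have our questions. C2 carries the aldehyde group and C1 the substituted carbon, while C3 and C8 each carry a hydrogen. Do the two new bonds grow at the same pace? Do the two ring bonds give way at the same pace? For a yardstick, bond orders are Wiberg bond orders in the IAO basis and charges are IAO charges, at B3LYP-D3(BJ)/def2-SVP.

The optimised structure has 2.42 Å for C2-C1 and 2.02 Å for C3-C8 and 1.38 Å for C2-N7 and 1.39 Å for N5-C3 at the transition state. Turning to bonding, the bond order of C2-C1 at the transition state, 0.26, is smaller than that of C3-C8, 0.42, and the bond order of C2-N7 at the transition state, 1.24, and that of N5-C3, 1.21, are about the same. For the new bonds, C2-C1 stands at 19% of its change in bond order at the transition state and C3-C8 stands at 30% of its change in bond order. For the ring bonds, C2-N7 stands at 13% of its change in bond order and N5-C3 stands at 18% of its change in bond order. As for the sequence, along the path C2-C1 changes before C2-N7, and along the path N5-C3 and C2-N7 change together. The four forming and breaking bonds have made 20% of their change in bond order on average at the transition state, and the saddle point is early. The path runs in two stages through a single transition state, with no minimum between them.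

Which partner gives electrons on the way up? Partner B has given up 0.12 e of charge at the transition state, and partner A has taken up 0.12 e of charge at the transition state.

Now we come to the height of the climb. Energies are given in electronic energy at PBE0-D3(BJ)/def2-TZVP//B3LYP-D3(BJ)/def2-SVP in the gas phase and a barrier is counted from the separated molecules, unless something else is named. The calculation gives a 19.4 kcal/mol barrier in electronic energy above the separated molecules at PBE0-D3(BJ)/def2-TZVP//B3LYP-D3(BJ)/def2-SVP in the gas phase. What does it cost to bend each partner into shape, and what comes back from their contact? The 22.7 kcal/mol of electronic energy to distort partner A, the 15.7 kcal/mol of electronic energy to distort partner B and the electronic interaction energy of -20.3 kcal/mol between them add up to the barrier of 18.1 kcal/mol in electronic energy above the separated molecules at B3LYP-D3(BJ)/def2-SVP in the gas phase.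

Where does the step end? The computed step closes with a reaction energy of -100.7 kcal/mol in electronic energy between the separate, relaxed molecules of the two sides at PBE0-D3(BJ)/def2-TZVP//B3LYP-D3(BJ)/def2-SVP in the gas phase.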